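`[Ni:2](<-[C:1]1N(C=CN1c1c(cc(cc1C)C)C)c1c(C)cc(cc1C)C)([CH2:6][CH2:5]c1c(Cl)cc(cc1)-c1c[nH]c(=O)c(c1[S@+]([O-])C)C#N)[Cl:3]`

Next to Ni2 sits the methylene carbon C6, bonded in turn to C5, which holds H5 and an aryl ring with a chlorine ortho to C5. Para to C5, that aryl ring carries a pyridinone ring with nitrile and methylsulfinyl groups. The step runs as follows: `[Ni:2](<-[C:1]1N(C=CN1c1c(cc(cc1C)C)C)c1c(C)cc(cc1C)C)([CH2:6][CH2:5]c1c(Cl)cc(cc1)-c1c[nH]c(=O)c(c1[S@+]([O-])C)C#N)[Cl:3]>>[NiH:2]<-1([Cl:3])(<-[CH:5](=[CH2:6]1)c1c(cc(cc1)-c1c([S@@+](C)[O-])c(C#N)c([nH]c1)=O)Cl)<-[C:1]1N(C=CN1c1c(C)cc(C)cc1C)c1c(C)cc(cc1C)C`

The step is the loss of a beta hydrogen from a nickel alkyl to the metal. Arrows mark atoms through which ligands lend electrons to the metal, and arrows from neighbouring carbons stand together for one side-on hold. Both energies and geometries were computed with OrbMol v2, which is a neural network potential. The ligands of Ni2 at the start include a dimesityl imidazolylidene carbene and chloride. As the drawing has it, Ni2-H5 forms while C5-H5 breaks; C5 joins Ni2 as part of the bound alkene. The drawing omits it, but at the start H5 and C5 are already held by Ni2, an agostic contact. On Ni2, C6 lies opposite C1 at the start and the former H5 opposite Cl3 at the end; rearranged forms were left out. The complex was taken as a singlet throughout.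

The forecaster was given the structures, the type of step, the method and a remark on the start, but no number. The forecaster began with a neutral nickel centre in a strongly electron-poor state, whose large carbene kept any further ligand away and left the open site to the C5-H5 bond, which already leaned on the metal. Much of the approach therefore seemed paid for, with the ring of Ni2, C6, C5 and H5 already formed, and only a short slide of H5 from C5 onto the metal remained while the bond between C5 and C6 gained double-bond character. The forecaster judged that nickel's compact orbitals and the strong donation from the agostic bond both pointed towards a small barrier. Chloride, a weak donor, was thought to leave the site of the agostic hydrogen strongly accepting and so to help the hydride form, and the strong carbene was thought to weaken the Ni2-C6 bond, which also helped the shift. On the aryl side, it reasoned that the benzylic ring on C5 lost little in the conjugated alkene, a slight help, but that the ortho chlorine and the mesityl groups added some crowding as the alkene rotated into place. It also judged that the electron-poor ring made the C5-H5 bond a poorer donor, and that the agostic minimum gained only modest stabilisation from it. The forecaster settled on a low barrier and a fairly late saddle point, reasoning that agostic structures already hold the hydrogen near the metal.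

The geometry comes first. C5-H5 is 1.23 Å at the outset, and the angle C5-H5-Ni2 is 95° at the outset. At the outset Ni2-C5 reads 2.10 Å, and Ni2-C6 runs from 1.88 Å at the outset to 2.00 Å at the top. At the outset Ni2-H5 is 1.60 Å, at the top 1.44 Å, at the finish 1.44 Å. The guess for Ni2-H5 at the transition state, 1.45 Å, turned out 0.01 Å too long. No length is given for C5-H5 at the transition state, where the method is less sure. C6-C5 runs from 1.47 Å at the outset to 1.40 Å at the top and to 1.36 Å at the finish. Ni2-Cl3 goes from 2.17 Å at the outset to 2.23 Å at the top and to 2.26 Å at the finish, while Ni2-C1 is 1.95 Å at the outset, 1.91 Å at the top and 1.87 Å at the finish.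

The energies follow. OrbMol v2 aims to copy ωB97M-V/def2-TZVPD, and a small network taught at this level on like steps corrected its electronic energies. Zero-point energy is left out of the electronic energies, while a hydrogen moves in this step. Energies are gas-phase electronic energy, measured from the starting minimum, except where stated. The step passes over a 2.6 kcal/mol barrier in electronic energy. One initial conformer underlies the barrier. For the barrier in electronic energy the forecast was 6.0 kcal/mol, 3.4 kcal/mol too high. The same step also has a barrier that comes to 2.4 kcal/mol in free energy (298 K, one atmosphere, low modes treated after Grimme). The thermal terms come from the potential without the correction. The end lies at 0.4 kcal/mol in electronic energy against the start, which counts as level. The free energy of the step at 298 K comes to 1.3 kcal/mol. One barrier of the step, forward or back, lies near the error of the method. The other steps of the cycle were not calculated.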